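Here is the problem as it is set. We have the step `C1[C@H:4]([CH3:9])[C@@H:2]1[CH:6]=[O:7]>>C([CH:4]=[CH2:9])/[CH:2]=[CH:6]/[OH:7]`, in which a methyl hydrogen of a cyclopropane aldehyde goes over to the carbonyl oxygen and the three-membered ring opens. How high is the barrier above the reactant, and what is the position of the transition state between the two sides? The data set of Grambow, Pattanaik and Green gives the saddle point and the energies at ωB97X-D3/def2-TZVP: electronic energies in the gas phase, each side as the set optimised it. Ours, at B3LYP-D3(BJ)/def2-SVP on the set's geometries, are the bond orders (Wiberg, IAO basis), the IAO charges and any energy named at that level. The set checked that the motion of the imaginary mode fits the bonds that change, and it reports no path followed down from the saddle point.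

Let us read the structures. In the reactant, H9 sits on the methyl carbon C9, which hangs on ring carbon C4. C4 is bonded to ring carbon C2, and C2 carries the aldehyde group with C6 and O7. In the product, the former H9 is on O7. We list the changes: O7-H9 forms, C9-H9 breaks, C4-C2 breaks. The drawn product has double bonds between C9 and C4 and between C2 and C6, and a single bond between C6 and O7. The reacting atoms H9, C9, C4, C2, C6 and O7 form a ring of six at the transition state.

What would one expect without a computer? The forecaster reasoned that opening the small ring should make the cleavage cheaper than that of an ordinary carbon-carbon bond. It thought the carbonyl oxygen should accept the hydrogen well in such a cyclic array. Against that, the forecaster argued that an unactivated methyl hydrogen would have to be given up. For the hydrogen, the forecaster pictured a place roughly in the middle, and it expected the contact to oxygen to be the shorter of the two.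

Now we ask how high the climb is, and the calculation puts it at a barrier of 65.6 kcal/mol above the reactant. The blind forecast of 31.0 kcal/mol for the barrier came out 34.6 kcal/mol too low. The step as a whole comes with a 10.9 kcal/mol reaction energy. The way back has a 54.8 kcal/mol reverse barrier above the product.

Where is the hydrogen? The optimised saddle point has O7-H9 at 1.17 Å and C9-H9 at 1.51 Å and C4-C2 at 1.94 Å at the transition state. On the new bond to oxygen: the forecast of 1.28 Å for O7-H9 came out 0.11 Å too long, which counts as a hit. For the methyl side, the forecast of 1.38 Å for C9-H9 came out 0.13 Å too short, which counts as a hit.

How far have the bonds changed? The three forming and breaking bonds have made 61% of their change in bond order on average, and at the transition state, C9-H9 and O7-H9 are about equally far along. The saddle point is late.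

Answer: a barrier of 65.6 kcal/mol above the reactant at ωB97X-D3/def2-TZVP; a late transition state.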